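How close can somebody come to the barrier and the transition state of this step with only the structures to look at?

Let us take it slowly and begin with what the forecaster could see, and what not. It saw the drawn molecules, the bonds that change, the level and the medium. It saw no number from the calculation.

The reaction as drawn is `C1CC1[N+:8](=[CH2:7])[O-:9].C[C:2](C)=[CH2:1]>>C[C:2]1(C)[O:9][N:8](C2CC2)[CH2:7][CH2:1]1`.

As drawn, from left to right, this step is a 1,3-dipolar cycloaddition of a nitrone to an alkene.

Partner A is `[CH2:7]=[N+:8]([O-:9])C1CC1`, which bears C7, N8 and O9, and partner B is `[CH2:1]=[C:2](C)C`, which bears C1 and C2.

Now read the drawing atom by atom. Partner A carries a methylene carbon, C7, double-bonded to a positively charged nitrogen, N8, and N8 also bears the negatively charged oxygen O9 and a cyclopropyl ring. In partner B the double bond joins the methylene end C1 to C2, and C2 carries two methyl groups. Two bonds form, C7-C1 and O9-C2. C7-N8 drops to a single bond, and so does C1-C2. The atoms C2, O9, N8, C7 and C1 then close a ring of five atoms, with the two methyl groups on the ring carbon next to O9.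

From there, follow the forecaster's reasoning. The forecaster judged C7 and the open methylene end C1 to be the better-overlapping pair, so C7-C1 should be the shorter of the two forming bonds at the transition state. It reasoned that O9-C2 should stay notably longer because the two methyl groups on C2 would get in the way and oxygen would be the harder, more electronegative end. The forecaster thought the cyclopropyl group on N8 would not be electronically decisive. The forecaster reasoned that uniting two molecules would add an entropic penalty on top of the electronic climb. The forecaster pictured both bonds still long and the ring far from closed at the transition state; it concluded that this would be an early transition state.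

Now to the calculation, one item at a time. Its saddle point has a single imaginary frequency of 405i cm-1, and along the path the bonds change in one stage.

Take the carbon-carbon contact: the optimised structure has a C7-C1 distance of 2.18 Å at the transition state. The forecast of 2.20 Å for C7-C1 came out 0.02 Å too long, which counts as a hit.

Turning to the oxygen end, the same structure has an O9-C2 distance of 2.18 Å. The forecast of 2.42 Å for O9-C2 came out 0.24 Å too long.

For comparison, the finished ring has a C7-C1 distance of 1.54 Å at the product end of the path and an O9-C2 distance of 1.46 Å.

One word on terms before we go on: by bond order is meant the Wiberg bond order in the IAO basis, by charge the IAO charge, at B3LYP-D3(BJ)/def2-SVP. The saddle point has a C7-C1 bond order of 0.40 at the transition state and an O9-C2 bond order of 0.29. Three further bonds belong beside these, with a C7-N8 bond order of 1.37, a C1-C2 bond order of 1.51 and an N8-O9 bond order of 1.20. Set against the two ends of the path, C7-C1 has made 40% of its change in bond order, and O9-C2 has made 32% of its change in bond order. On average the two forming bonds stand at 36% of their change in bond order.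

Here we reach the look of the transition state. The blind forecast that the transition state would be early holds: this is an early transition state.

What about the orbitals and the charge? The gap from the HOMO of partner B to the LUMO of partner A at B3LYP-D3(BJ)/def2-SVP, 5.9 eV, is smaller than the gap from the HOMO of partner A to the LUMO of partner B at B3LYP-D3(BJ)/def2-SVP, 6.6 eV. Between the two molecules, partner B has given up 0.03 e of charge at the transition state, and partner A has taken up 0.03 e of charge at the transition state.

That leaves the energies. The level is ωB97M-V/def2-TZVP//B3LYP-D3(BJ)/def2-SVP in the gas phase, the energies are given in free energy (harmonic, 1 M) and a barrier is counted from the separated molecules, unless something else is named.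

The step as a whole comes to a -22.4 kcal/mol reaction energy in free energy (harmonic, 1 M) between the separate, relaxed molecules of the two sides at ωB97M-V/def2-TZVP//B3LYP-D3(BJ)/def2-SVP in the gas phase.

For the saddle point, the 17.9 kcal/mol of electronic energy to distort partner A, the 8.7 kcal/mol of electronic energy to distort partner B and the electronic interaction energy of -15.4 kcal/mol between them add up to the barrier of 11.2 kcal/mol in electronic energy above the separated molecules at B3LYP-D3(BJ)/def2-SVP in the gas phase.

Finally, the figure your question asked about: the calculation arrives at a 27.7 kcal/mol barrier in free energy (harmonic, 1 M) above the separated molecules at ωB97M-V/def2-TZVP//B3LYP-D3(BJ)/def2-SVP in the gas phase. The blind forecast of 28.0 kcal/mol for the barrier in free energy (harmonic, 1 M) above the separated molecules at ωB97M-V/def2-TZVP//B3LYP-D3(BJ)/def2-SVP in the gas phase came out 0.3 kcal/mol too high, which counts as a hit.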